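Notes to self, reactant end of the path. Two separate partners, every bond still as in the reactants: `c1ccc([C:1]#[N+:3][CH2-:5])cc1.Fc1ccccc1[C:6]#[CH:4]>>Fc1ccccc1[C:6]1=[CH:4][CH2:5][N:3]=[C:1]1c1ccccc1`. The step drawn here, read from left to right, is a 1,3-dipolar cycloaddition of a nitrile ylide to an alkyne.

Reading the left side: in `c1ccc([C:1]#[N+:3][CH2-:5])cc1` C1 carries a phenyl ring and is joined to N3, and N3 carries C5, a methylene end. N3 has the positive formal charge and C5 the negative one, so this partner has no net charge. In `Fc1ccccc1[C:6]#[CH:4]` C6 carries a phenyl ring with fluorine ortho to the alkyne, and C4 is the terminal carbon with its hydrogen.

Reading the right side: two bonds form, C1-C6 and C5-C4. C6-C4 is drawn triple in the alkyne and double in the ring, and C1-N3 likewise goes from triple to double. The atoms link up around the ring as C1, N3, C5, C4, C6 and back to C1. The drawn product has a five-membered ring with one nitrogen and no formal charges. C1 keeps its phenyl ring and C6 its fluorinated ring, so these two substituents stand on neighbouring ring carbons. C4 keeps its hydrogen, and C5 stands between N3 and C4.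

Which atom pairs with which is fixed by the drawing. What remains open is where the transition state lies, how high the barrier is, and how far the forming bonds have come there.

One note on conventions: what follows is electronic energy at B3LYP-D3(BJ)/def2-SVP in the gas phase wherever nothing else is named, with each barrier counted from the complex of the two partners. Also, by bond order is meant the Wiberg bond order in the IAO basis.

The atom pairs to watch are C1-C6 and C5-C4: at 1% of the stretch of the path in which the bonds change the electronic energy at B3LYP-D3(BJ)/def2-SVP in the gas phase is 7.5 kcal/mol above the complex of the two partners, with C1-C6 at 2.75 Å (bond order 0.04), C5-C4 at 2.78 Å (0.07).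

Where does the transition state lie? The transition state comes at 26% of the stretch of the path in which the bonds change.

How high is the barrier? The climb comes out as a barrier in electronic energy above the complex of the two partners at B3LYP-D3(BJ)/def2-SVP in the gas phase that comes to 10.6 kcal/mol. Beside it stands a barrier in electronic energy above the complex of the two partners at ωB97M-V/def2-TZVP//B3LYP-D3(BJ)/def2-SVP in the gas phase that comes to 13.1 kcal/mol.

How far have the forming bonds come at the transition state? The two forming bonds have made 18% of their change in bond order at the transition state, on average: by that measure (under 40% early, over 60% late) it is early; where it lies on the way, in per cent of the stretch, is another measure.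

Across the whole step, the path runs in one stage.

Now C1-C6 and C5-C4 again: at 100% of the stretch of the path in which the bonds change the electronic energy at B3LYP-D3(BJ)/def2-SVP in the gas phase is 65.0 kcal/mol below the complex of the two partners, with C1-C6 at 1.63 Å (bond order 0.96), C5-C4 at 1.53 Å (1.01).

At 100% of that stretch the path is not yet at its end: the energy there lies 17.9 kcal/mol above the minimum at the product end of the path. The step has a reaction energy in electronic energy between the minima at the two ends of the path at B3LYP-D3(BJ)/def2-SVP in the gas phase that comes to -82.9 kcal/mol.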